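`O=S(=O)(Oc1cc(/C=C/c2ccc(O)cc2)cc(OC[CH:7]=[CH2:9])[c:8]1)c1ccccc1`

C7-C8 and C9-C7 are the two bonds to ask about in `O=S(=O)(Oc1cc(/C=C/c2ccc(O)cc2)cc(OC[CH:7]=[CH2:9])[c:8]1)c1ccccc1>>O=S(=O)(Oc1cc(/C=C/c2ccc(O)cc2)cc2[c:8]1[C@@H:7]([CH2:9])CO2)c1ccccc1`. C7-C8 is a new bond. C9-C7 turns into a single bond. No bond breaks. The reactant carries its unpaired electron on C8, a ring carbon; the product carries it on C9, a methylene group outside the new ring. What sits around these atoms? C8 stands between the ring carbon holding the ether oxygen of the allyl group and the ring carbon holding the sulfonate oxygen. C7 bears C9 and the methylene group tied to that ether oxygen. As drawn, the step is an attack of an aryl radical on an allyl group that closes a five-membered ring.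

What has to be known next is the geometry. How far apart are C7 and C8 at the saddle, and how much has C9-C7 stretched there? For comparison, the calculation yields C9-C7 measuring 1.33 Å at the path's start. The computed geometry has C7-C8 of length 2.35 Å at the saddle point, beside C9-C7 of length 1.34 Å at the saddle point. Computed for comparison on the other side are C7-C8 measuring 1.52 Å at the path's end and C9-C7 measuring 1.48 Å at the product end.

Lengths carry no energy, and an energy means little until its terms are stated. Here, barriers count from the starting minimum, in gas-phase free energy (Grimme's treatment of low modes, 1 atm and 298 K). OrbMol v2 (a neural network potential) yielded the coordinates and energies. How high is the step, then? The computation gives a 1.8 kcal/mol barrier. And where does the step finish? In the calculation it closes with a reaction energy of -34.1 kcal/mol, between the path's two minima. The barrier belongs to a single starting conformer. The potential approximates ωB97M-V/def2-TZVPD.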